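The molecule is `O=C(NCC)c1[cH:8][c:6]2[c:3](-[c:5]3[cH:9]cc(c[c:7]3[CH3:4])C)[n:1]c(nc2s1)N`. From the ethyl end, a nitrogen carrying that group leads to a carbonyl carbon bonded to a thiophene ring, and this ring shares an edge with a pyrimidine ring that holds an amino group between its ring nitrogens. The pyrimidine carbon C3, bonded to the fusion carbon C6, carries the moving bond, C3-C5, and C5 belongs to a benzene ring with a methyl group para to it. The step is the passage of two linked aromatic rings through a common plane. Next to the axis, N1 is bare, C6 belongs to a fused ring, C9 bears a hydrogen and C7 bears a methyl group. Going through the plane brings C6 past C9 and N1 past C7.

The forecaster began from the drawing alone and set aside the para methyl group and the remote amide and amino groups as spectators. In the flat form, the methyl group on C7 had to pass the small N1, which the forecaster judged a mild clash, partly softened by weak attraction between methyl hydrogens and the lone pair on N1. The thiophene hydrogen H8 seemed less intrusive than a naphthalene peri hydrogen, as the fused ring splayed it away from the moving bond. Its contact with the hydrogen on C9 was still charged as the costlier of the two, since both rings had to bend to relieve it. Conjugation gained in the flat form was allowed to reduce the barrier only slightly, because the twisted minimum already kept some overlap. Adding these costs gave a moderate barrier, and the starting form was pictured as strongly twisted, beyond a simple ortho-tolyl pyridine on account of the peri hydrogen, yet short of perpendicular.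

The energies and structures stem from the neural network potential OrbMol v2. The angle between the two ring planes moves from about 50° through 0° at the top of the barrier to about 50°. The guess for the twist at the start, 58°, lay about 8° too wide. The torsion C6-C3-C5-C7 is 180° at the top of the barrier. The potential was trained to match ωB97M-V with def2-TZVPD. Both edges of the molecule carry a contact along this path. At the top of the barrier, where C6 meets C9, H8···H9 is down to 1.72 Å. Where N1 passes C7, N1···H4 closes to 2.49 Å at the top of the barrier. The atoms around the moving bond give the remaining geometry. The angle N1-C3-C5 reads 115° at the top of the barrier, against 118° in the starting form and 118° in the final form. At the top of the barrier C3-C5 measures 1.49 Å; it is 1.48 Å in the starting form and 1.48 Å in the final form. The scale is gas-phase electronic energy, from the starting minimum. The path crosses a saddle point 7.9 kcal/mol above the start. The path started from one initial conformer. On the barrier the forecaster said 7.5 kcal/mol, which is 0.4 kcal/mol too low. The end minus the start is 0.0 kcal/mol, too little to call one the lower. The passage with C6 facing C7 was not computed.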